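`COC(OC)[C@H:5](C)[C:2](=O)[N:9]=[N+:8]=[N-:3]>>COC(OC)[C@H:5](C)[N:9]=[C:2]=O.[N:8]#[N:3]`

`CC(C)(C)[C@@H:5](C)[C:2](=O)[N:9]=[N+:8]=[N-:3]>>CC(C)(C)[C@@H:5](C)[N:9]=[C:2]=O.[N:8]#[N:3]`

Taken from left to right as drawn, the one reaction is a Curtius rearrangement and so is the other.

The dimethoxymethyl member and the tert-butyl member share one labelled chain: C5 is bonded to the carbonyl carbon C2, C2 to N9, N9 to N8, and N8 to N3. The left-hand side of each reaction holds one molecule, an acyl azide. The right-hand side holds two: an isocyanate, in which N9 stands between C5 and C2, and dinitrogen, made of N8 and N3. The same changes appear in both reactions. C5-N9 is the new bond on the right-hand side, while C5-C2 and N9-N8 are gone. C2-N9 rises to a double bond, and N8-N3, drawn double on the left-hand side, is drawn triple on the right-hand side. The one group that is changed sits on C5, an atom whose bonds change. The carbon attached to C5 bears two methoxy groups and a hydrogen in the dimethoxymethyl member, and three methyl groups in the tert-butyl member. On the left-hand side this group stands on C5, next to C2; on the right-hand side it stands on C5, next to N9.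

Reactants and products keep the structures optimised at B3LYP-D3(BJ)/def2-SVP, where their harmonic frequencies are computed as well; a reaction energy is, for both members, the difference between the separate, relaxed molecules of the two sides, left-hand side subtracted from right-hand side; the level B3LYP-D3(BJ)/def2-SVP and the gas phase are common to the four reaction energies; lower means more negative or less positive, and a lower member is named only where the two differ by more than 1.0 kcal/mol; the conditions behind a free energy are an ideal gas at 1 atm for each molecule, and 298.15 K; both reactions split one molecule into two; the entropy gained with the new free motion enters only the free energy, with a minus sign.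

In electronic energy the reaction energy of the dimethoxymethyl member is -45.2 kcal/mol and that of the tert-butyl member -45.7 kcal/mol: a difference of 0.5 kcal/mol, too close to call.

The dimethoxymethyl member has a reaction energy of -57.3 kcal/mol in free energy, the tert-butyl member one of -58.9 kcal/mol: the tert-butyl member is lower in reaction energy by 1.6 kcal/mol.

Subtracting the dimethoxymethyl member's reaction energy from the tert-butyl member's gives the energy of a formal exchange: the tert-butyl member's reaction forwards, the dimethoxymethyl member's backwards.

The step from electronic energy to free energy changes the reaction energy of the dimethoxymethyl member by -12.1 kcal/mol and that of the tert-butyl member by -13.2 kcal/mol; that takes the difference from -0.5 kcal/mol to -1.6 kcal/mol: a change of 1.1 kcal/mol.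

The count for this class covers 297 pairs built from 203 reactions: this change of the kind of energy shifts a reaction energy by 12.7 kcal/mol and the difference within a pair by 0.4 kcal/mol, median sizes; in eight pairs out of ten the difference changes by at most 0.8 kcal/mol; a lower member can be named in electronic energy in 148 pairs: in free energy the same member is lower in 126, the other in none, and the call is too close in 22; this pair was itself counted.

In the case of one more pair from this class, no correction is applied: the difference in electronic energy is taken over in free energy, and eight times out of ten that misses by 0.8 kcal/mol or less; the lower member stays the lower in 126 of 148 pairs that can be ranked; the 0.4 kcal/mol of a difference compares with 12.7 kcal/mol for a reaction energy on its own: at least double; the 0.8 kcal/mol reflects how the differences scatter, not how accurate the harmonic treatment is.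

The rule, applied to this pair, misses by 1.1 kcal/mol, outside the 0.8 kcal/mol allowed; no ranking can be given in electronic energy; in free energy the tert-butyl member is the lower.

How often such an estimate holds was counted on some computed cases of the class; for further cases it may hold less often.

On the same geometries the more reliable ωB97M-V/def2-TZVP gives electronic reaction energies of -54.3 kcal/mol for the dimethoxymethyl member and -54.8 kcal/mol for the tert-butyl member.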